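`COC(=O)[N-:9][N+:4](C)=[CH2:3].CC[C:5]#[C:6]C`

A methoxycarbonyl group sits on N9 of the azomethine imine `COC(=O)[N-:9][N+:4](C)=[CH2:3]`, and a methyl group sits on the neighbouring N4; the third atom of the chain, C3, is an unsubstituted methylene end. The alkyne `CC[C:5]#[C:6]C` has different groups at its two reacting carbons: C5 carries an ethyl group and C6 a methyl group. The two molecules combine to `CC[C:5]1=[C:6](C)[CH2:3][N:4](C)[N:9]1C(=O)OC`. As drawn, from left to right, this step is a 1,3-dipolar cycloaddition of an azomethine imine to an alkyne.

On the reactant side, N9 bears a formal negative charge and N4 a formal positive charge, and N4 is joined to C3 by a double bond. C5 and C6 share a triple bond and carry no hydrogen. Two new bonds stand on the product side: C3-C6 forms, joining the methylene end to the methyl-bearing alkyne carbon, and N9-C5 forms, joining the nitrogen with the methoxycarbonyl group to the ethyl-bearing alkyne carbon. No bond breaks. C3-N4 drops to a single bond, and C6-C5 drops to a double bond. The product carries no formal charge, and its five-membered ring holds two adjacent nitrogen atoms and three carbon atoms.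

The energies are electronic, in the gas phase; the two levels differ in how the energy is computed, not in the structures: the geometries are those of B3LYP-D3(BJ)/def2-SVP; a reaction energy is the difference between the separate, relaxed molecules of the two sides. This step's reaction energy reads -61.3 kcal/mol at M06-2X/def2-TZVP and -65.6 kcal/mol at ωB97M-V/def2-TZVP; that is a shift of -4.3 kcal/mol. Within the class, over 137 counted steps, the shift has its median at -3.2 kcal/mol; -4.0 kcal/mol to -2.5 kcal/mol holds eight of ten; this step, one of those counted, lies under that span. Given a further step of the class, take 3.2 kcal/mol off the value at M06-2X/def2-TZVP, and the result estimates that step's reaction energy at ωB97M-V/def2-TZVP, give or take 0.8 kcal/mol (how far that span reaches from its median); the margin is on the shift between the two levels alone, not on how accurate either level is. Worked on this step, -61.3 kcal/mol less 3.2 kcal/mol makes -64.5 kcal/mol; the calculation at ωB97M-V/def2-TZVP has -65.6 kcal/mol; the difference, 1.1 kcal/mol, is outside the margin.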